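On seeing the two structures, the forecaster thought that the nitro group meta to the azide would pull electron density out of the nitrogen chain. The step drawn here, read from left to right, is a 1,3-dipolar cycloaddition of an azide to an alkyne. In the reaction as drawn, partner A is `[N-:5]=[N+:4]=[N:7]c1cccc([N+](=O)[O-])c1`, which bears N4, N5 and N7, and partner B is `C[C:8]#[C:6]Br`, which bears C6 and C8. The nitrogen chain runs from N7, which carries the aryl ring, through N4 to the terminal N5. The alkyne runs from C8, which carries the methyl group, to C6, which carries the bromine. Two new bonds form, N7-C8 and N5-C6. The product contains a five-membered ring of three nitrogens and two carbons, with the methyl group and the bromine on its two carbons.

The forecaster reasoned that the bromine should be mildly withdrawing and that the methyl group should be weakly donating. It judged that neither partner was strongly activated, and it reasoned that the barrier should reflect that lack of activation. The forecaster pictured both forming bonds as still well stretched at the transition state. It mistook N5 for the more nucleophilic end of the dipole, which in an azide is the substituted nitrogen, here N7, and it reasoned that C6 should be the carbon better able to accept electron density. It expected N5-C6 to be the shorter of the two forming bonds on those grounds. The forecaster assumed that the product should be much more stable than the reactants, and it concluded that the transition state should lie on the reactant side of the midpoint, an early one.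

The calculation allows these questions to be taken one at a time, with geometry coming ahead of energy. The optimised saddle point has an N7-C8 distance of 2.31 Å at the transition state, and the forecast of 2.30 Å for N7-C8 is 0.01 Å shorter than the calculated value and counts as a hit. At the other end of the incipient ring, the same structure has an N5-C6 distance of 2.13 Å. The forecast of 2.18 Å for N5-C6 is 0.05 Å longer than the calculated value and counts as a hit. For comparison, the path ends with an N7-C8 distance of 1.37 Å at the product end of the path and an N5-C6 distance of 1.36 Å.

Distances locate the atoms, but they leave open what has happened to the bonding between them. For that question, by bond order is meant the Wiberg bond order in the IAO basis, by charge the IAO charge, at B3LYP-D3(BJ)/def2-SVP. The two forming bonds stand at an N7-C8 bond order of 0.22 at the transition state and an N5-C6 bond order of 0.31. Two other bonds whose computed orders change stand at an N4-N5 bond order of 2.14 and a C8-C6 bond order of 2.44 (in the product's Kekulé form, N4-N5 stays double while N4-N7 drops to a single bond). The charge carried by each molecule belongs to the same geometry: partner B has given up 0.04 e of charge at the transition state, and partner A has taken up 0.04 e of charge at the transition state.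

How far have the forming bonds come? N7-C8 has covered 18% of the way to its product bond order at the transition state, and N5-C6 has covered 23% of the way to its product bond order. On average the two forming bonds stand at 21% of their change in bond order, and the calculation reports a synchronicity of 0.89 at the transition state. N5-C6 and N7-C8 are about equally far along at the transition state. Along the path the bonds change in one stage. Regarding the place of the saddle point on the path, the blind forecast that the transition state would be early holds: the saddle point is early.

The remaining questions concern energy, and one convention governs them: the level is ωB97M-V/def2-TZVP//B3LYP-D3(BJ)/def2-SVP in the gas phase and the energies are given in electronic energy, unless something else is named; a barrier is counted from the separated molecules. Reaching the saddle point requires each molecule to change shape, and for the azide the calculation assigns 18.1 kcal/mol of electronic energy to distort partner A into its transition-state shape at B3LYP-D3(BJ)/def2-SVP in the gas phase. The alkyne in turn requires 11.2 kcal/mol of electronic energy to distort partner B into its transition-state shape at B3LYP-D3(BJ)/def2-SVP in the gas phase. Set against these two costs is an electronic interaction energy of -13.7 kcal/mol between the two distorted partners at the transition state at B3LYP-D3(BJ)/def2-SVP in the gas phase. Between the two ends of the reaction lies a reaction energy in electronic energy between the separate, relaxed molecules of the two sides at ωB97M-V/def2-TZVP//B3LYP-D3(BJ)/def2-SVP in the gas phase that comes to -73.9 kcal/mol.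

That leaves the height of the climb, for which two values are available. The first is a barrier in electronic energy above the separated molecules at B3LYP-D3(BJ)/def2-SVP in the gas phase that comes to 15.5 kcal/mol. The second, on which the convention above rests, is a barrier in electronic energy above the separated molecules at ωB97M-V/def2-TZVP//B3LYP-D3(BJ)/def2-SVP in the gas phase that comes to 21.1 kcal/mol. The blind forecast of 23.5 kcal/mol for the barrier in electronic energy above the separated molecules at ωB97M-V/def2-TZVP//B3LYP-D3(BJ)/def2-SVP in the gas phase lies 2.4 kcal/mol over the calculated value.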